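Question: in the step `Cl[CH2:9]/[CH:7]=[CH:3]\[CH:1]=[CH2:2]>>Cl/[CH:9]=[CH:7]\[CH:3]=[CH:1]/[CH3:2]`, which bonds are made and broken, and how high is its barrier?

Answer: H9-C2 forms and H9-C9 breaks. C9-C7 rises to a double bond and C3-C1 rises to a double bond. C7-C3 drops to a single bond and C1-C2 drops to a single bond. One bond therefore forms and one breaks, and the remaining four changes are changes of bond order.

The structures show how these changes belong together. The reactant is an open chain of five carbons, linked in the order C9, C7, C3, C1, C2. C9 carries the chlorine and two hydrogens, one of which is H9. C7 and C3 are joined by a double bond, C3 and C1 by a single bond, and C1 and C2 by a double bond, which makes C2 a methylene end with two hydrogens. As drawn, C9 and C1 stand cis on the double bond between C7 and C3.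

In the product, the former H9 sits on C2, which has become a methyl group with three hydrogens. C9 keeps the chlorine and one hydrogen and is joined to C7 by a double bond. The second double bond now lies between C3 and C1. Both double bonds of the product are drawn cis. Each double bond has thus moved one position along the chain toward C9, and H9 has gone from one end of the chain to the other. The carbon-chlorine bond stands on both sides of the arrow, and neither structure bears a formal charge.

What remains is the height of the barrier to this transfer of H9.

No structure was relaxed in a solvent: each number there rests on single points at the gas-phase geometries and is set against the gas phase; energies are electronic, at B3LYP-D3(BJ)/def2-SVP, the barrier counted from the minimum at the reactant end of the path; 0.5 kcal/mol or less counts as about the same.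

The calculation finds a barrier of 35.2 kcal/mol in the gas phase for the transfer of H9 from C9 to C2.

The conductor-like model raises the barrier by 0.7 kcal/mol in acetonitrile and raises it by 0.4 kcal/mol in toluene: the second counts as about the same as in the gas phase.

SMD raises the barrier by 0.6 kcal/mol in acetonitrile and raises it by 0.3 kcal/mol in toluene: the second counts as about the same as in the gas phase.

The conductor-like model and SMD lie within 0.5 kcal/mol of each other in the barrier, for each solvent.

Charges are IAO charges.

The named atoms are the five chain carbons C9, C7, C3, C1 and C2 and the hydrogen H9: at them H9-C2 forms, H9-C9 breaks, C9-C7 rises to a double bond, C3-C1 rises to a double bond, C7-C3 drops to a single bond and C1-C2 drops to a single bond.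

At the transition state the named atoms bear about as much charge, signs aside, as at the reactant end of the path.

In every 100 steps computed alike whose named atoms bear about as much charge, signs aside, at the transition state, acetonitrile in the conductor-like model lowers the barrier in 48, raises it in 17 and leaves it about the same in 35: this step belongs to the 17 with the higher barrier; in SMD acetonitrile raises this step's barrier.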